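`CS(=O)(=O)/[CH:2]=[CH:6]/[CH:9]=[CH2:4].C[C:7](C)=[CH:3][N+](=O)[O-]`

Let us start with what sits on the reacting atoms. C2, at one end of the four-carbon chain, carries the methylsulfonyl group, and C4 at the other end is a methylene end. On the second molecule, C3 carries the nitro group and C7 carries two methyl groups. We write the step out: `CS(=O)(=O)/[CH:2]=[CH:6]/[CH:9]=[CH2:4].C[C:7](C)=[CH:3][N+](=O)[O-]>>CS(=O)(=O)[C@@H:2]1[CH:6]=[CH:9][CH2:4][C:7](C)(C)[C@@H:3]1[N+](=O)[O-]`. As drawn, from left to right, this step is a Diels-Alder reaction. Two bonds form, C4-C7 and C2-C3. C9-C6 rises to a double bond, while C4-C9, C6-C2 and C7-C3 each drop to a single bond. The product holds a six-membered ring.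

What should we expect from these structures alone? The forecaster reasoned that the sulfonyl group and the nitro group would each drain electron density from their own molecules. Neither partner should then be a good donor, and the orbital match should be poor. That poor match would raise the barrier noticeably. The forecaster argued that the two methyl groups on C7 would raise it further, since C7 would become a quaternary centre. For the overall energy, two pi bonds turning into two sigma bonds should make the step strongly downhill. The forecaster thought that the adjacent nitro and sulfonyl groups would trim that gain, and it reasoned that the quaternary carbon and the lost conjugation of both groups would trim it as well.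

How high is the climb? The level is ωB97M-V/def2-TZVP//B3LYP-D3(BJ)/def2-SVP in the gas phase, the energies are given in electronic energy and a barrier is counted from the separated molecules, unless something else is named. The calculation finds a barrier of 22.8 kcal/mol at ωB97M-V/def2-TZVP//B3LYP-D3(BJ)/def2-SVP in the gas phase, in electronic energy, above the separated molecules. On the height of that climb, the blind forecast of 23.0 kcal/mol for the barrier in electronic energy above the separated molecules at ωB97M-V/def2-TZVP//B3LYP-D3(BJ)/def2-SVP in the gas phase was 0.2 kcal/mol too high, which counts as a hit.

We now walk through the other kinds of energy for this same saddle point. With the zero-point term we reach a barrier of 24.9 kcal/mol at ωB97M-V/def2-TZVP//B3LYP-D3(BJ)/def2-SVP in the gas phase, in electronic energy with zero-point energy, above the separated molecules. Enthalpy brings us to a barrier of 23.8 kcal/mol at ωB97M-V/def2-TZVP//B3LYP-D3(BJ)/def2-SVP in the gas phase, in enthalpy, above the separated molecules. The free energy of activation is the free-energy difference between the saddle point and the starting state, the quantity that enters a rate expression. The board then carries a barrier of 40.1 kcal/mol at ωB97M-V/def2-TZVP//B3LYP-D3(BJ)/def2-SVP in the gas phase, in free energy (harmonic, 1 atm), above the separated molecules. The low-mode treatment gives a barrier of 40.2 kcal/mol at ωB97M-V/def2-TZVP//B3LYP-D3(BJ)/def2-SVP in the gas phase, in free energy (low modes after Grimme, 1 atm), above the separated molecules. Turning to the standard state, we write a barrier of 38.2 kcal/mol at ωB97M-V/def2-TZVP//B3LYP-D3(BJ)/def2-SVP in the gas phase, in free energy (harmonic, 1 M), above the separated molecules. With both choices made, we arrive at a barrier of 38.3 kcal/mol at ωB97M-V/def2-TZVP//B3LYP-D3(BJ)/def2-SVP in the gas phase, in free energy (low modes after Grimme, 1 M), above the separated molecules.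

Now to where the step leads. The step ends at a reaction energy of -45.6 kcal/mol at ωB97M-V/def2-TZVP//B3LYP-D3(BJ)/def2-SVP in the gas phase, in electronic energy, between the separate, relaxed molecules of the two sides. As for that overall energy, the blind forecast of -28.0 kcal/mol for the reaction energy in electronic energy between the separate, relaxed molecules of the two sides at ωB97M-V/def2-TZVP//B3LYP-D3(BJ)/def2-SVP in the gas phase was 17.6 kcal/mol too high. The path shows a reaction energy of -41.5 kcal/mol at ωB97M-V/def2-TZVP//B3LYP-D3(BJ)/def2-SVP in the gas phase, in electronic energy, between the minima at the two ends of the path. We also note a reaction energy of -37.6 kcal/mol at B3LYP-D3(BJ)/def2-SVP in the gas phase, in electronic energy, between the minima at the two ends of the path.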